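Start from the drawing: `C/[CH:6]=[CH:8]/[CH:7]=[CH2:1].CCOC(=O)C[CH:9]=[O:5]>>CCOC(=O)C[C@H:9]1[CH2:1][CH:7]=[CH:8][C@@H:6](C)[O:5]1`. The four-carbon chain of the diene runs C1, C7, C8, C6. C1 is a methylene end with only hydrogen on it, while C6 at the opposite end carries a methyl group. In the other molecule, C9 is an aldehyde carbon with one hydrogen, and next to it stands a methylene that leads on to the ethyl ester group; O5 is the aldehyde oxygen. Comparing the two sides of the arrow, C1-C9 forms and C6-O5 forms. C7-C8 rises to a double bond, C1-C7 and C8-C6 each drop to a single bond, and C9-O5 drops to a single bond. The product is a ring of six atoms, O5, C9, C1, C7, C8 and C6, with the methyl group on C6 and the ester arm on C9. As drawn, from left to right, this step is a hetero-Diels-Alder reaction of a diene with a heterodienophile. In the transition state the reacting atoms form a ring of six atoms, endo.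

How high is the climb to that saddle point, from which starting point is it counted, and how far does the number move with the method and the surroundings? Unless something else is named, barriers are counted from the separated molecules and given in electronic energy, in the gas phase, at ωB97M-V/def2-TZVP//B3LYP-D3(BJ)/def2-SVP. For this step the calculation finds a 19.7 kcal/mol barrier above the separated molecules, in electronic energy at ωB97M-V/def2-TZVP//B3LYP-D3(BJ)/def2-SVP in the gas phase.

The two molecules can also sit together as a complex at the start of the path. That minimum is a starting point of its own, and from it the step has a 22.9 kcal/mol barrier above the complex of the two partners, in electronic energy at ωB97M-V/def2-TZVP//B3LYP-D3(BJ)/def2-SVP in the gas phase. How far apart do the two zeros lie? Counted from the complex of the two partners the barrier in electronic energy at B3LYP-D3(BJ)/def2-SVP in the gas phase is 5.3 kcal/mol higher than counted from the separated molecules. One caution: in a basis of this size each partner borrows the other's basis functions once the two are close, which lowers the complex and the transition state by a few kcal/mol against the separated molecules (basis-set superposition).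

Next comes the method, with the structures kept as they are. The barrier in electronic energy above the separated molecules in the gas phase, always with the saddle point and the minima on both sides as optimised at B3LYP-D3(BJ)/def2-SVP, comes to 14.4 kcal/mol at B3LYP-D3(BJ)/def2-SVP, 18.7 kcal/mol at B3LYP-D3(BJ)/def2-TZVP, 12.5 kcal/mol at PBE0-D3(BJ)/def2-SVP, 19.7 kcal/mol at ωB97X-D/6-311+G(d,p) and 19.7 kcal/mol at ωB97M-V/def2-TZVP. Set against the method that made the geometries, in electronic energy in the gas phase, the change from B3LYP-D3(BJ)/def2-SVP to B3LYP-D3(BJ)/def2-TZVP//B3LYP-D3(BJ)/def2-SVP raises the barrier, counted from the separated molecules, by 4.3 kcal/mol. The same comparison for another method reads differently in size: in electronic energy in the gas phase, the change from B3LYP-D3(BJ)/def2-SVP to ωB97X-D/6-311+G(d,p)//B3LYP-D3(BJ)/def2-SVP raises the barrier, counted from the separated molecules, by 5.3 kcal/mol. In the opposite direction, in electronic energy in the gas phase, the change from B3LYP-D3(BJ)/def2-SVP to PBE0-D3(BJ)/def2-SVP//B3LYP-D3(BJ)/def2-SVP lowers the barrier, counted from the separated molecules, by 1.9 kcal/mol.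

Last, the surroundings: what does a continuum solvent do to the barrier? The barrier, counted from the separated molecules, rises by 1.6 kcal/mol on the way from the gas phase into a conductor-like polarizable continuum model of acetonitrile, at B3LYP-D3(BJ)/def2-SVP, in electronic energy, and the barrier, counted from the separated molecules, rises by 1.9 kcal/mol on the way from the gas phase into the SMD (solvation model based on density) continuum model of acetonitrile, at B3LYP-D3(BJ)/def2-SVP, in electronic energy. With the second solvent, the barrier, counted from the separated molecules, rises by 1.3 kcal/mol on the way from the gas phase into the SMD (solvation model based on density) continuum model of toluene, at B3LYP-D3(BJ)/def2-SVP, in electronic energy. The barrier, counted from the separated molecules, moves by 0.9 kcal/mol on the way from the gas phase into a conductor-like polarizable continuum model of toluene, at B3LYP-D3(BJ)/def2-SVP, in electronic energy: the two values count as about the same.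

Where does the step lead? The path ends with a -20.6 kcal/mol reaction energy between the minima at the two ends of the path, in electronic energy at B3LYP-D3(BJ)/def2-SVP in the gas phase. The same path shows a -23.2 kcal/mol reaction energy between the minima at the two ends of the path, in electronic energy at ωB97M-V/def2-TZVP//B3LYP-D3(BJ)/def2-SVP in the gas phase.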